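Bonds to make and unmake in `FC(F)(F)[C:8]([CH:3]=[C:9]=[O:10])=[O:2].Fc1ccc([CH:6]=[O:5])cc1>>Fc1ccc([C@H:6]2[O:2][C:8](C(F)(F)F)=[CH:3][C:9](=[O:10])[O:5]2)cc1`: O2-C6 and C9-O5 are the two that form, nothing breaks outright, and the other changes are changes of bond order. As drawn, from left to right, this step is a [4+2] cycloaddition of an alpha-oxoketene with a carbonyl compound to a 1,3-dioxin-4-one.

The ketene partner is `[O:10]=[C:9]=[CH:3][C:8](=[O:2])C(F)(F)F`. Reading along its chain: a trifluoromethyl group sits on C8, C8 is double-bonded to O2 and single-bonded to C3, C3 carries one hydrogen and is double-bonded to C9, and C9 is double-bonded to O10. The four atoms O2, C8, C3 and C9 are the stretch that the aldehyde bridges. The aldehyde is `[O:5]=[CH:6]c1ccc(F)cc1`, a benzaldehyde with fluorine on the ring carbon opposite the formyl group. Its reacting part is C6 double-bonded to O5, and C6 also carries one hydrogen and the fluorophenyl ring.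

The labels say which end goes where: the ketone oxygen O2 joins the aldehyde carbon C6, and the aldehyde oxygen O5 joins the central ketene carbon C9. C6-O5 drops to a single bond. O2-C8 drops to a single bond. C8-C3 rises to a double bond. C3-C9 drops to a single bond. O10 is drawn double-bonded to C9 on both sides of the arrow, so the drawing gives me nothing to note there.

The product is `[O:10]=[C:9]1[CH:3]=[C:8](C(F)(F)F)[O:2][C@H:6](c2ccc(F)cc2)[O:5]1`, with a new six-membered ring running through O2, C8, C3, C9, O5 and C6. C6 now bears two ring oxygens, its hydrogen and the fluorophenyl ring, and it is a stereocentre, drawn as one enantiomer.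

Geometries from B3LYP-D3(BJ)/def2-SVP; on them electronic energies in the gas phase, barriers from the complex of the two partners. A complex of the two molecules lies 8.7 kcal/mol below them at B3LYP-D3(BJ)/def2-SVP, and the saddle point 3.7 kcal/mol below them: counted from the separated molecules the barrier would be negative, so the barriers here count from the complex. The depth of the complex is no sharp number here: in a double-zeta basis close partners borrow each other's basis functions, and that lowers both the complex and the transition state by a few kcal/mol against the separated molecules. The barrier of this step: 5.0 kcal/mol at B3LYP-D3(BJ)/def2-SVP; 5.8 kcal/mol at B3LYP-D3(BJ)/def2-TZVP; the move, +0.8 kcal/mol. Its class, 248 steps computed alike, has a median of +1.7 kcal/mol for that change, with eight of ten from +0.8 kcal/mol to +2.4 kcal/mol: this step lies at the lower edge of that span. For a next step of this class computed alike: add the class's median to the barrier at B3LYP-D3(BJ)/def2-SVP and allow for 0.9 kcal/mol: in eight of ten or more of these steps the sum lay that near the barrier at B3LYP-D3(BJ)/def2-TZVP. For this step the sum is 6.7 kcal/mol and the barrier at B3LYP-D3(BJ)/def2-TZVP 5.8 kcal/mol: 0.9 kcal/mol apart, within the allowance; taken as it is, the barrier at B3LYP-D3(BJ)/def2-SVP misses that at B3LYP-D3(BJ)/def2-TZVP by 0.8 kcal/mol; this step is itself among the 248 steps counted.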